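`C[CH:3]=O.C[C:6](C)=[C:4](N)O`

The bonds of this step change in a ring of four atoms at the saddle point, C3, H3, C4 and C6, and the reaction as drawn is `C[CH:3]=O.C[C:6](C)=[C:4](N)O>>C[C:3](=O)[C:6](C)(C)[CH:4](N)O`. The class of this step gathers steps that start from two molecules, drawn from a public data set and recomputed at one level, in each of which, as here, a carbon-carbon bond forms, a carbon-hydrogen bond forms, a carbon-hydrogen bond breaks and a carbon-carbon double bond becomes a single bond. The sorting looks at the changing bonds and at which of them share an atom, at nothing beyond in the molecules; the members hold up to 10 non-hydrogen atoms. Acetaldehyde is one partner: its carbonyl carbon C3 carries a methyl group, the carbonyl oxygen and H3. The other partner is an alkene with a double bond between C6 and C4. C6 carries two methyl groups, and C4 carries an amino group and a hydroxyl group; neither alkene carbon bears a hydrogen. Two new bonds arise in the step. C6-C3 forms and joins the two molecules, aldehyde carbon to alkene carbon, and C4-H3 forms and gives the carbon with the amino and hydroxyl groups a hydrogen. C3-H3 breaks, which takes the aldehyde hydrogen from C3, and C4-C6 drops to a single bond. The product `C[C:3](=O)[C:6](C)(C)[CH:4](N)O` is a ketone: C3 now bears the methyl group, the oxygen and C6; C6 is a quaternary carbon with two methyl groups, C3 and C4; C4 bears the amino group, the hydroxyl group, the former H3 and C6. The two barriers told here count from the separated molecules; in this class two molecules meet at the saddle point; all at B3LYP-D3(BJ)/def2-SVP, geometries and harmonic frequencies too, as ideal gases at 298.15 K and 1 atm each. A free energy of activation holds more than the electronic barrier: the changes in zero-point energy and thermal enthalpy, and the entropy change times minus the temperature. The electronic barrier of this step, 39.2 kcal/mol, becomes 53.0 kcal/mol in free energy: the correction amounts to +13.8 kcal/mol. The entropy term alone comes to +14.4 kcal/mol: at the saddle point two molecules move as one unit, and free motion has turned into vibration. +12.5 kcal/mol is the median correction over 72 of the class's steps, and +10.0 kcal/mol to +14.5 kcal/mol holds four in five of them; the step told here lies inside that range. For a further step of the class: its electronic barrier plus 12.5 kcal/mol, margin 2.5 kcal/mol: enough in at least four of five counted steps. This step's own sum, 51.7 kcal/mol, misses the computed 53.0 kcal/mol by 1.3 kcal/mol: inside the margin.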